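`CC[C:1]#[C:6][CH2:4][O:3][S:9]CC`

C1-S9 has to be made and C4-O3 has to be broken in `CC[C:1]#[C:6][CH2:4][O:3][S:9]CC>>CC[C:1](=[C:6]=[CH2:4])[S@@:9](CC)=[O:3]`. The step drawn here, read from left to right, is a [2,3]-sigmatropic rearrangement of a propargylic sulfenate to an allenyl sulfoxide. The reactant is an open chain in which S9 carries an ethyl group and a single bond to O3. O3 is joined to the methylene carbon C4, and C4 is bonded to C6, one end of a carbon-carbon triple bond. The other end of that triple bond, C1, carries a second ethyl group. The product is an allene with C6 as its central carbon and a terminal methylene group at C4. C1 is its substituted end, bearing an ethyl group and the sulfoxide sulfur S9 through the new bond C1-S9. With C4-O3 gone, O3 has S9 as its one bonded partner. C1-C6 is a triple bond in the reactant and a double bond in the product. C6-C4 rises to a double bond, and O3-S9 rises to a double bond. S9, bonded to O3, C1 and its ethyl group, is drawn as a stereocentre. Each reaction energy is taken between the reactant and the product, each at its lowest located minimum; one set of geometries, optimised at B3LYP-D3(BJ)/def2-SVP, serves both levels; the comparison is of electronic energies in the gas phase. The reaction energy of this step is 5.1 kcal/mol at B3LYP-D3(BJ)/def2-SVP, -5.5 kcal/mol at B3LYP-D3(BJ)/def2-TZVP: a shift of -10.6 kcal/mol; so the reaction energy changes sign with the level. For this class (89 counted steps), the median shift is -11.8 kcal/mol, with eight of ten between -12.8 kcal/mol and -11.3 kcal/mol; this step is among those counted and lies over that span. As to a further step of the class, the estimate of the reaction energy at B3LYP-D3(BJ)/def2-TZVP is the value at B3LYP-D3(BJ)/def2-SVP less 11.8 kcal/mol, usually to within 1.0 kcal/mol, as far as that span reaches from the median; it is the shift's spread that the margin measures: how near either level comes to the true value is another matter. Worked on this step, 5.1 kcal/mol less 11.8 kcal/mol makes -6.7 kcal/mol, where B3LYP-D3(BJ)/def2-TZVP gives -5.5 kcal/mol; the difference, 1.2 kcal/mol, is outside the margin.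

How often such an estimate holds was counted on some computed cases of the class; for further cases it may hold less often.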